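Let us start at the board with what the forecaster had in front of it: the structures, the bonds that change, the level, the medium and the question asked. What it lacked was any number from the calculation. So we put the step up as drawn, and we read it the same way, from left to right: `N#CC/[C:6](=[CH:3]\CCCC[CH:7]=[CH2:5])[CH:4]=[CH2:8]>>N#CC[C:6]1=[CH:4][CH2:8][CH2:5][C@H:7]2CCCC[C@@H:3]21`

As drawn, from left to right, this step is an intramolecular Diels-Alder reaction.

Take the left side slowly. C6 carries a cyanomethyl group, with a double bond to C3 and a single bond to C4, and C4 is double-bonded to the terminal carbon C8. C3 carries a chain of four methylene groups that ends at C7, and C7 is double-bonded to the terminal carbon C5. Two bonds form, C3-C7 and C8-C5. C3-C6, C4-C8 and C7-C5 each drop to a single bond, and C6-C4 rises to a double bond. The product has two six-membered rings that share a bond, and the path we follow on the board is the one with the trans ring fusion.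

Now let us walk through the forecast. The forecaster reasoned that the substituents would do little electronically. It thought that a methylene would insulate the cyanomethyl group from the diene. The forecaster judged that the terminal alkene was unactivated. The four-methylene chain should allow the arrangement needed for the trans fusion. The barrier should then be close to that of a simple diene adding to an unactivated alkene. Preorganization by the tether should lower it a little, and freezing the chain should still cost entropy.

On the geometry, the forecaster argued that the chain would force C3-C7 to be the shorter of the two new bonds, so C8-C5 should be the longer one. It reasoned that the trans arrangement would keep the two forming bonds moderately different. The forecaster pictured both bonds roughly midway between a nonbonded contact and a finished single bond, and it concluded that the transition state should be central.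

Now we turn to the calculation, and we begin with the height of the climb. We fix the ground for every energy on the board: the level is ωB97M-V/def2-TZVP//B3LYP-D3(BJ)/def2-SVP in the gas phase, the energies are given in free energy (low modes after Grimme, 1 atm) and a barrier is counted from the minimum at the reactant end of the path, unless something else is named. For this step the calculation gives a 21.1 kcal/mol barrier at ωB97M-V/def2-TZVP//B3LYP-D3(BJ)/def2-SVP in the gas phase, in free energy (low modes after Grimme, 1 atm), above the minimum at the reactant end of the path. The blind forecast of 28.0 kcal/mol for the barrier in free energy (low modes after Grimme, 1 atm) above the minimum at the reactant end of the path at ωB97M-V/def2-TZVP//B3LYP-D3(BJ)/def2-SVP in the gas phase proved 6.9 kcal/mol too high. Between the two ends of the step we then write down a -38.5 kcal/mol reaction energy at ωB97M-V/def2-TZVP//B3LYP-D3(BJ)/def2-SVP in the gas phase, in free energy (low modes after Grimme, 1 atm), between the minima at the two ends of the path.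

Let us stay at the saddle point for a while. It carries a single imaginary frequency of 478i cm-1, and the path runs in one stage. Looking into that motion, of the stretching of the two forming bonds in the imaginary mode, C3-C7 makes up 43%, and of the stretching of the two forming bonds in the imaginary mode, C8-C5 makes up 57%.

Next come the two new bonds, one at a time, starting with the one that closes the tether. The optimised structure has C3-C7 measuring 2.31 Å at the transition state. The forecast of 2.18 Å for C3-C7 proved 0.13 Å too short, which counts as a hit. For comparison we note C3-C7 measuring 1.55 Å at the product end of the path.

The bond between the two terminal carbons is next on the board, with C8-C5 measuring 2.26 Å at the transition state in the computed saddle point. The forecast of 2.32 Å for C8-C5 proved 0.06 Å too long, which counts as a hit. Its partner figure is C8-C5 measuring 1.54 Å at the product end of the path. Setting the two saddle-point values side by side, C3-C7 at the transition state, 2.31 Å, is longer than C8-C5, 2.26 Å.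

Lengths are one ruler, and we want a second one. The bond orders are of Wiberg's kind, in the IAO basis and the charges are IAO charges, at B3LYP-D3(BJ)/def2-SVP. For the new bonds we write a bond order of 0.31 for C3-C7 at the transition state and a bond order of 0.35 for C8-C5. Within the old framework we find a bond order of 1.33 for C6-C4, a bond order of 1.49 for C3-C6 and a bond order of 1.54 for C4-C8, and on the old alkene we find a bond order of 1.56 for C7-C5.

The two terminal carbons deserve a glance too. On the diene end we set -0.28 e on C8 at the reactant end of the path beside -0.25 e on C8 at the transition state, and on the alkene end we set -0.30 e on C5 at the reactant end of the path beside -0.28 e on C5 at the transition state.

That leaves one question for the board: where does the saddle point stand between the two ends? C3-C7 has made 32% of its change in bond order, and C8-C5 has made 35% of its change in bond order. On average the two forming bonds stand at 33% of their change in bond order. C8-C5 and C3-C7 are about equally far along at the transition state. The blind forecast that the transition state would be central does not hold: this is an early transition state.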